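Two molecules are drawn: a butadiene that carries a methyl group on one inner carbon and a chlorine on the other, and formaldehyde. The product is a six-membered ring holding one oxygen and one double bond.

`C[C:7](=[CH2:9])[C:8](Cl)=[CH2:3].[CH2:2]=[O:6]>>C[C:7]1=[C:8](Cl)[CH2:3][O:6][CH2:2][CH2:9]1`

Two bonds form, C9-C2 and C3-O6. Partner A is `[CH2:9]=[C:7](C)[C:8](=[CH2:3])Cl`, which bears C3, C7, C8 and C9, and partner B is `[CH2:2]=[O:6]`, which bears C2 and O6. For the starting geometry, at the reactant end of the path the two partners lie side by side in one complex.

In the order reactant end of the path, transition state, product end, the bonds that change have these Wiberg orders (IAO basis, at B3LYP-D3(BJ)/def2-SVP): C9-C2 0.00, 0.49, 1.00; C3-O6 0.01, 0.32, 0.98; C7-C8 1.04, 1.33, 1.81; C9-C7 1.87, 1.39, 1.00; C8-C3 1.88, 1.50, 1.00; C2-O6 1.99, 1.47, 0.96.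

C9 is the methylene end of the diene next to the methyl-bearing carbon, and C2 is the carbon of formaldehyde; C3 is the other methylene end, next to the chlorine-bearing carbon, and O6 is the carbonyl oxygen. The calculation finds that of the bonds that form or break, C9-C2, which forms, has come furthest at the transition state, 48% of its change in bond order, and C3-O6, which forms, least, 33%. Over the bonds that form or break (C9-C2 and C3-O6), and not over those that only change their order, the synchronicity at the transition state comes to 0.81; at 1 all of them would have gone through the same share of their change in bond order.

Both molecules are bent out of their resting shapes on the way to the new ring bonds at C9 and C3, and to reach its shape at the transition state partner A needs 23.9 kcal/mol of electronic energy and partner B 11.2 kcal/mol at B3LYP-D3(BJ)/def2-SVP in the gas phase: the larger part of the distortion is partner A's. Set beside that cost, the diene and the aldehyde show an electronic interaction energy of -18.4 kcal/mol between the two distorted partners at the transition state at B3LYP-D3(BJ)/def2-SVP in the gas phase.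

The IAO charges on the labelled atoms, at B3LYP-D3(BJ)/def2-SVP, in e, again at the reactant end of the path, the transition state and the product end: C9 -0.29, -0.28, -0.25; C7 0.02, 0.06, 0.00; C8 0.01, -0.04, -0.05; C3 -0.31, -0.15, -0.04; C2 0.15, 0.04, -0.03; O6 -0.34, -0.44, -0.39.

C3 starts as a terminal methylene carbon of the diene and ends as the ring methylene bonded to oxygen, with the chlorine-bearing carbon as its other ring neighbour. In the computed charges, among the labelled atoms C3 has become more positive by 0.16 e on the way to the transition state, more than any other.

Added up over the changing bonds that end at one atom, the Wiberg orders at the reactant end of the path, at the transition state and at the product end come to: C3 (C3-O6 and C8-C3): 1.89, 1.82, 1.98, at the transition state neither lowest nor highest by as much as 0.10.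

For the ring closure of the chloro diene with formaldehyde the computed result is a barrier of 22.3 kcal/mol in electronic energy above the separated molecules at ωB97M-V/def2-TZVP//B3LYP-D3(BJ)/def2-SVP in the gas phase.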